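What sits on the reacting atoms in `CCC[C:9](=[O:7])/[CH:8]=[C:6](/C(F)(F)F)[O:1][SiH3:2]>>CCC/[C:9]([O:7][SiH3:2])=[CH:8]/[C:6](C(F)(F)F)=[O:1]`? O1 is bonded to C6 and to Si2, a silyl group with three hydrogens. C6 carries the trifluoromethyl group and a double bond to C8. C8 bears one hydrogen and is bonded to C9. C9 carries a propyl chain and a double bond to O7, which bears nothing else.

As drawn, from left to right, this step is a 1,5-shift of a silyl group between the two oxygens of a silyl enol ether of a 1,3-dicarbonyl compound.

At silicon, O7-Si2 forms and O1-Si2 breaks. Along the chain, O7-C9 drops to a single bond, C9-C8 rises to a double bond, C8-C6 drops to a single bond and C6-O1 rises to a double bond.

What might one foresee from these structures alone? The forecaster reasoned that Si2 would be bound to both oxygens at one saddle. The forecaster assumed that no intermediate could keep such a silicon as a true minimum, so the path should run in one stage. The forecaster argued that the trifluoromethyl group on C6 would pull electron density from O1 and leave its bond to silicon weak. The propyl side should make O7 the more basic oxygen. The forecaster judged that moving silicon to O7 would pay in energy, so the transition state should lie early, close to the reactant geometry. The forecaster pictured O7 binding silicon with the bond to O1 still intact, so O7-Si2 should change ahead of O1-Si2. The forecaster reasoned that a small silyl group on a preorganized chain would need a low barrier.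

Each of these claims now goes to the calculation. Barriers are counted from the minimum at the reactant end of the path; unless something else is named they are given in electronic energy, in the gas phase, at B3LYP-D3(BJ)/def2-SVP. By bond order is meant the Wiberg bond order in the IAO basis, by charge the IAO charge.

Start with the pair O7-Si2 and O1-Si2: how long is each? 2% into the stretch of the path in which the bonds change, the electronic energy at B3LYP-D3(BJ)/def2-SVP in the gas phase stands at 0.7 kcal/mol above the minimum at the reactant end of the path; O7-Si2 is 2.39 Å long (bond order 0.15), O1-Si2 is 1.74 Å long (0.67).

Where does the transition state lie for Si2? The transition state lies at 47% of the stretch of the path in which the bonds change. The blind forecast that the transition state would be early does not hold: the two forming and breaking bonds have made 49% of their change in bond order at the transition state, on average: by that measure (under 40% early, over 60% late) it is central; where it lies on the way, in per cent of the stretch, is another measure.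

And O7-Si2 against O1-Si2: does one move ahead of the other? O7-Si2 reaches half of its change at 40% of the stretch of the path in which the bonds change. O1-Si2 reaches half of its change at 55% of that stretch. The blind forecast that O7-Si2 would change before O1-Si2 along the path has the numbers leaning for it: they put O7-Si2 ahead, though not by enough on every measure for a firm call.

Does a second saddle interrupt the way of Si2 from O1 to O7? The forecast that the path would run in one stage holds: the path runs in one stage.

How high is the transition state? The calculation arrives at a barrier in electronic energy above the minimum at the reactant end of the path at ωB97M-V/def2-TZVP//B3LYP-D3(BJ)/def2-SVP in the gas phase that comes to 6.0 kcal/mol. Next to it stands a barrier in electronic energy above the minimum at the reactant end of the path at B3LYP-D3(BJ)/def2-SVP in the gas phase that comes to 6.1 kcal/mol. The blind forecast of 11.0 kcal/mol for the barrier in electronic energy above the minimum at the reactant end of the path at B3LYP-D3(BJ)/def2-SVP in the gas phase lies 4.9 kcal/mol over the calculated value.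

What remains of O1-Si2 toward the close of the stretch? 97% into the stretch of the path in which the bonds change, the electronic energy at B3LYP-D3(BJ)/def2-SVP in the gas phase stands at 0.8 kcal/mol above the minimum at the reactant end of the path; O7-Si2 is 1.74 Å long (bond order 0.68), O1-Si2 is 2.41 Å long (0.14). The whole step carries a 0.3 kcal/mol reaction energy in electronic energy between the minima at the two ends of the path at B3LYP-D3(BJ)/def2-SVP in the gas phase.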